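The forecaster thought of a ring contraction on seeing `C=[C:2]1NC(=O)[CH:5]=[CH:1][CH:4]1N>>C=[C:2]1NC(=O)[CH:5]1/[CH:1]=[CH:4]/N`. I read the drawing before going further. The left side holds a six-membered ring: C2, the ring nitrogen, the carbonyl carbon, C5, C1 and C4. C2 carries an exocyclic methylene. C4 carries an amino group. C5 stands next to the carbonyl carbon and is double-bonded to C1. On the right side the ring has four atoms: C2, the nitrogen, the carbonyl carbon and C5. C1 and C4 now hang off C5 as a chain that ends in the amino group. I commit to the bookkeeping. C4-C2 breaks. C2-C5 forms. C5-C1 drops to a single bond. C4-C1 rises to a double bond. The reacting atoms make a ring of four atoms at the transition state.

Now the forecaster's reasoning, one step at a time. The forecaster pictured a carbon-carbon sigma bond shifting across the double bond. It reasoned that no orbital pathway would keep such a shift concerted and low in energy. The forecaster thought the amino group on C4 would help as the old bond breaks. It expected the carbonyl beside C5 to help as the new bond forms. It reasoned that this help would bring the barrier below that of a bare hydrocarbon shift. The forecaster argued that a four-membered ring built from a six-membered ring would make the step uphill. It concluded that the transition state would be late and would resemble the product. It pictured the forming C2-C5 bond as already fairly short and the breaking C4-C2 bond as stretched. It guessed one figure for the barrier and one length for each of these two bonds.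

I turn to the calculation and take the height of the climb. For the energies, barriers are counted from the minimum at the reactant end of the path; unless something else is named they are given in electronic energy, in the gas phase, at ωB97M-V/def2-TZVP//B3LYP-D3(BJ)/def2-SVP. The climb in this step comes out as a barrier of 87.8 kcal/mol in electronic energy above the minimum at the reactant end of the path at ωB97M-V/def2-TZVP//B3LYP-D3(BJ)/def2-SVP in the gas phase. The blind forecast of 48.0 kcal/mol for the barrier in electronic energy above the minimum at the reactant end of the path at ωB97M-V/def2-TZVP//B3LYP-D3(BJ)/def2-SVP in the gas phase came out 39.8 kcal/mol too low.

Then the other end of the path. The step carries a 19.9 kcal/mol reaction energy in electronic energy between the minima at the two ends of the path at ωB97M-V/def2-TZVP//B3LYP-D3(BJ)/def2-SVP in the gas phase.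

Next, geometry. I take the bond that breaks. The path opens with C4-C2 at 1.52 Å at the reactant end of the path. The optimised saddle point has C4-C2 at 2.72 Å at the transition state. The forecast of 2.22 Å for C4-C2 came out 0.50 Å too short.

Now the bond that forms. The path closes with C2-C5 at 1.53 Å at the product end of the path. The saddle point has C2-C5 at 2.46 Å at the transition state. The forecast of 2.10 Å for C2-C5 came out 0.36 Å too short. C2-C5 at the transition state, 2.46 Å, is shorter than C4-C2, 2.72 Å.

Position on the path is the next question, and I need a measure for it. Here by bond order is meant the Wiberg bond order in the IAO basis, by charge the IAO charge, at B3LYP-D3(BJ)/def2-SVP. The saddle point shows C2-C5 with a bond order of 0.37 at the transition state and C4-C2 with a bond order of 0.16. The other two bonds of the ring of reacting atoms show C4-C1 with a bond order of 1.47 and C5-C1 with a bond order of 1.38. On C2 I note a charge of 0.10 e on C2 at the reactant end of the path and a charge of -0.04 e on C2 at the transition state.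

Now the distance covered, bond by bond. C2-C5 has covered 38% of the way to its product bond order. C4-C2 has covered 84% of the way to its product bond order. At the transition state, C4-C2 is further along than C2-C5. On average the two forming and breaking bonds stand at 61% of their change in bond order at the transition state. For the position of the saddle point, the blind forecast that the transition state would be late holds: this is a late transition state.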